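`Brc1ccc(/[CH:5]=[CH:8]/[CH2:9][O:7][C:2]#[N:6])cc1`

I start with the ring. At the saddle point the reacting atoms C5, C8, C9, O7, C2 and N6 form a ring of six atoms. I trace it on the reactant `Brc1ccc(/[CH:5]=[CH:8]/[CH2:9][O:7][C:2]#[N:6])cc1`. C5 and C8 share the double bond next to the bromophenyl ring. C8 is joined to the methylene C9. C9 carries O7, and O7 carries the cyano carbon C2 with N6 at its end.

Now the product, `Brc1ccc([C@@H:5]([N:6]=[C:2]=[O:7])[CH:8]=[CH2:9])cc1`. N6-C5 forms. O7-C9 breaks. C8-C5 drops to a single bond. C9-C8 rises to a double bond. N6-C2 drops to a double bond. C2-O7 rises to a double bond. One bond forms, one breaks, and four change their order around the ring. The cyanate has become an isocyanate, and C5 is now a stereocentre that bears the aryl group, the nitrogen and a vinyl group.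

The bookkeeping is done. Next I need an energy, and an energy needs a convention. Here energies are given in electronic energy at B3LYP-D3(BJ)/def2-SVP in the gas phase, unless something else is named, and a barrier is counted from the reactant at its lowest located minimum. The saddle point and the minima on both sides were optimised at B3LYP-D3(BJ)/def2-SVP; every other level is a single point on those structures.

What is open? How does the barrier differ when I go from the geometry's own level to each of the other four? And what does each level then give for the barrier itself?

I take the shifts one level at a time. I begin with B3LYP/6-31G(d): in electronic energy in the gas phase, the change from B3LYP-D3(BJ)/def2-SVP to B3LYP/6-31G(d)//B3LYP-D3(BJ)/def2-SVP raises the barrier, counted from the reactant at its lowest located minimum, by 1.6 kcal/mol. Next comes PBE0-D3(BJ)/def2-TZVP: in electronic energy in the gas phase, the change from B3LYP-D3(BJ)/def2-SVP to PBE0-D3(BJ)/def2-TZVP//B3LYP-D3(BJ)/def2-SVP raises the barrier, counted from the reactant at its lowest located minimum, by 1.5 kcal/mol. Then ωB97X-D/def2-SVP: in electronic energy in the gas phase, the change from B3LYP-D3(BJ)/def2-SVP to ωB97X-D/def2-SVP//B3LYP-D3(BJ)/def2-SVP raises the barrier, counted from the reactant at its lowest located minimum, by 7.3 kcal/mol. The fourth is ωB97X-D/def2-TZVP: in electronic energy in the gas phase, the change from B3LYP-D3(BJ)/def2-SVP to ωB97X-D/def2-TZVP//B3LYP-D3(BJ)/def2-SVP raises the barrier, counted from the reactant at its lowest located minimum, by 4.8 kcal/mol.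

That is the set of shifts. I keep the same order of levels for the barriers themselves: with the saddle point and the minima on both sides kept as optimised at B3LYP-D3(BJ)/def2-SVP, the barrier in electronic energy above the reactant at its lowest located minimum in the gas phase comes to 13.0 kcal/mol at B3LYP-D3(BJ)/def2-SVP, 14.6 kcal/mol at B3LYP/6-31G(d), 14.5 kcal/mol at PBE0-D3(BJ)/def2-TZVP, 20.3 kcal/mol at ωB97X-D/def2-SVP and 17.8 kcal/mol at ωB97X-D/def2-TZVP.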